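A: The forecaster's first thought was that a vinyl group would walk from one nitrogen to another across the carbon that joins them. As drawn, the reactant is `[H]/N=C(/[N:5]=[NH2+])[N:4]([CH:3]=C)[CH2-:9]` and the product is `[H]/N=C(/[N:5](N)[CH:3]=C)[N:4]=[CH2:9]`.

B: Read the drawing for me, atom by atom.

A: C3 is the vinyl carbon and it is bonded to N4. N4 also carries C9, a methylene carbon with a formal negative charge. N5 is doubly bonded to a terminal nitrogen that bears the formal positive charge. In the product the C3-N4 bond breaks and a new bond N5-C3 forms. Both formal charges are gone, C9-N4 has become a double bond, and the terminal nitrogen is drawn as an amino group on N5.

B: What did the forecaster make of the height of the climb?

A: The forecaster reasoned that two influences would pull against each other. It thought a shift of this kind would be costly, since the migrating carbon should have to hold on to both nitrogens through poorly aligned orbitals. It judged a vinyl carbon to be a poor migrating group. Against that, the forecaster argued that cancelling both charges should supply a driving force. It also thought the carbanion on the methylene carbon would push and weaken the departing bond.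

B: And the look of the saddle point?

A: The forecaster assumed that the charge-separated reactant would lie high in energy and the neutral product low. The transition state was therefore expected to come early. The old bond should then be only somewhat stretched, and the new contact was expected to be still long.

B: Then start with the geometry. How long is the old bond where the path begins?

A: The optimised structure has C3-N4 at 1.42 Å at the reactant end of the path. At the saddle point the same bond appears as C3-N4 at 1.61 Å at the transition state. On that length, the forecast of 1.78 Å for C3-N4 was 0.17 Å too long.

B: What about the new contact?

A: The calculation finds N5-C3 at 1.79 Å, and it ends as N5-C3 at 1.41 Å at the product end of the path. The blind forecast of 2.05 Å for N5-C3 at the transition state was 0.26 Å too long.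

B: Lengths are one yardstick. How are bond orders defined here?

A: By this convention: charges are IAO charges and bond orders are Wiberg bond orders in the IAO basis, at B3LYP-D3(BJ)/def2-SVP. The saddle point shows N5-C3 with a bond order of 0.52 at the transition state and C3-N4 with a bond order of 0.72. The neighbouring bond to the methylene carbon is C9-N4 with a bond order of 1.69.

B: How far along is each of the two?

A: In terms of progress, N5-C3 has covered 46% of the way to its product bond order, while C3-N4 has covered 31% of the way to its product bond order. Averaged, the two forming and breaking bonds have made 38% of their change in bond order on average.

B: Where on the path does that place the saddle point?

A: The blind forecast that the transition state would be early holds: this is an early transition state.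

B: Does anything lie between the two ends besides that one saddle point?

A: As for the course of the path, the path runs in two stages through a single transition state, with no minimum between them.

B: Now the energies. Under which convention?

A: For what comes next, the level is ωB97M-V/def2-TZVP//B3LYP-D3(BJ)/def2-SVP in the gas phase and the energies are given in electronic energy, unless something else is named; a barrier is counted from the minimum at the reactant end of the path. The two ends are separated by a reaction energy in electronic energy between the minima at the two ends of the path at ωB97M-V/def2-TZVP//B3LYP-D3(BJ)/def2-SVP in the gas phase that comes to -33.0 kcal/mol.

B: How high is the climb, and does the functional matter?

A: Two other functionals come before the reference one. One gives a barrier in electronic energy above the minimum at the reactant end of the path at B3LYP-D3(BJ)/def2-SVP in the gas phase that comes to 33.1 kcal/mol. Another gives a barrier in electronic energy above the minimum at the reactant end of the path at M06-2X/def2-TZVP//B3LYP-D3(BJ)/def2-SVP in the gas phase that comes to 30.7 kcal/mol. The reference value is a barrier in electronic energy above the minimum at the reactant end of the path at ωB97M-V/def2-TZVP//B3LYP-D3(BJ)/def2-SVP in the gas phase that comes to 27.5 kcal/mol.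

B: And against that value?

A: For the barrier, the blind forecast of 22.0 kcal/mol for the barrier in electronic energy above the minimum at the reactant end of the path at ωB97M-V/def2-TZVP//B3LYP-D3(BJ)/def2-SVP in the gas phase was 5.5 kcal/mol too low.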